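The forecaster thought of a fragmentation as soon as it saw the structures. I follow that thought and commit to it step by step.

I start from `C=C(C)C(=O)OC(C)O`. I label it as `C=[C:7](C)[C:4](=O)[O:2][CH:3](C)[OH:8]`. C3 carries a methyl group, a hydroxyl oxygen O8, the ester oxygen O2 and the hydrogen H3. C4 is the carbonyl carbon of the ester. C7 is the alkene carbon attached to C4, and it bears a methyl group. The products are `[H]/[O+]=[C-]\C`, `C=CC` and `O=C=O`. That means three fragments from one molecule.

I count the bonds. C7-H3 forms. C3-H3 breaks. C4-C7 breaks. C3-O2 breaks. The atoms H3, C3, O2, C4 and C7 close a ring of five atoms at the saddle point.

Now the forecaster's argument. The forecaster reasoned that carbon dioxide and an alkene are good fragments to release. It reasoned that the third fragment is a carbene and would cost a great deal of energy. The forecaster pictured the hydrogen leaving C3 in a hydride-like way, and it thought that lone-pair donation from O8 would help C3 only in part. It thought that a hydrogen in transit within a ring of five atoms would be an awkward arrangement. With three bonds breaking at once and a carbene as product, the forecaster expected a costly climb. The same reasoning led it to expect a late transition state. At such a saddle point C3-H3 should be stretched but still partly intact, and C4-C7 should be well extended.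

I turn to the geometry. In the starting ester the calculation gives a C3-H3 distance of 1.10 Å at the reactant end of the path and a C4-C7 distance of 1.51 Å. At the saddle point it gives C7-H3 at 1.30 Å and C3-H3 at 1.51 Å and C4-C7 at 2.02 Å and C3-O2 at 2.17 Å at the transition state. As for the hydrogen in flight, C3-H3 at the transition state, 1.51 Å, is longer than C7-H3, 1.30 Å.

Next I ask how far each bond has gone. A convention is needed here: the bond orders are of Wiberg's kind, in the IAO basis and the charges are IAO charges, at B3LYP-D3(BJ)/def2-SVP. For the hydrogen's two partners, C3-H3 has made 61% of its change in bond order at the transition state, and C7-H3 has made 56% of its change in bond order. For the two heavy-atom bonds, C4-C7 has made 63% of its change in bond order, and C3-O2 has made 78% of its change in bond order. Averaged over the set, the four forming and breaking bonds have made 65% of their change in bond order on average. On the shape of the path, the path runs in one stage.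

What happens at O8? The calculation gives a bond order of 1.40 for C3-O8 at the transition state. On the carbon dioxide side it gives a bond order of 1.61 for C4-O2.

Now the energy. I fix the convention: the level is ωB97M-V/def2-TZVP//B3LYP-D3(BJ)/def2-SVP in the gas phase and the energies are given in electronic energy, unless something else is named; a barrier is counted from the minimum at the reactant end of the path. The calculation gives a barrier of 90.1 kcal/mol in electronic energy above the minimum at the reactant end of the path at ωB97M-V/def2-TZVP//B3LYP-D3(BJ)/def2-SVP in the gas phase. For the step as a whole it gives a reaction energy of 48.3 kcal/mol in electronic energy between the minima at the two ends of the path at ωB97M-V/def2-TZVP//B3LYP-D3(BJ)/def2-SVP in the gas phase.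

I go through the verdicts one at a time. On the position of the saddle point: the blind forecast that the transition state would be late holds: this is a late transition state. On the bond from C3 to the hydrogen: the blind forecast of 1.45 Å for C3-H3 at the transition state came out 0.06 Å too short, which counts as a hit. On the bond from C4 to the alkene carbon: the forecast of 2.15 Å for C4-C7 came out 0.13 Å too long, which counts as a hit. On the height of the climb: the blind forecast of 72.0 kcal/mol for the barrier in electronic energy above the minimum at the reactant end of the path at ωB97M-V/def2-TZVP//B3LYP-D3(BJ)/def2-SVP in the gas phase came out 18.1 kcal/mol too low.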